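I start with what is drawn. The diazo compound `COC(=O)[C:4](C#N)=[N+:8]=[N-:7]` has C4 bonded to a methyl ester group, a cyano group and N8, and N7 sits at the open end. The alkyne `OC[C:6]#[CH:5]` has a hydrogen on C5 and a hydroxymethyl group on C6. The product is `COC(=O)[C@:4]1(C#N)[N:8]=[N:7][CH:5]=[C:6]1CO`. Two bonds form, C4-C6 and N7-C5. The reacting atoms close a ring of five atoms at the transition state, with the ester carbonyl group s-cis to the C4-N8 double bond. In the product C4 carries four non-hydrogen neighbours.

How high is the climb? The forecaster reasoned that the ester and cyano groups make the dipole very electron-poor. It reasoned that the empty orbital of the dipole would pair with the filled orbital of the alkyne. The alkyne was thought to be only mildly polarized, so the forecaster expected an ordinary cycloaddition barrier between unactivated partners. It thought that the acceptor groups might take something off, and that the making of a quaternary C4 should add something back.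

How much energy is released? The forecaster argued that trading two pi bonds for two sigma bonds should release a good deal of energy. It thought that the product should pay for lost conjugation at C4, and that the ring azo unit would be a weak link.

Now I need a convention: barriers are counted from the separated molecules; unless something else is named they are given in electronic energy, in the gas phase, at ωB97M-V/def2-TZVP//B3LYP-D3(BJ)/def2-SVP. For this saddle point I get a barrier in electronic energy above the separated molecules at ωB97M-V/def2-TZVP//B3LYP-D3(BJ)/def2-SVP in the gas phase that comes to 19.5 kcal/mol. On the barrier, the blind forecast of 22.0 kcal/mol for the barrier in electronic energy above the separated molecules at ωB97M-V/def2-TZVP//B3LYP-D3(BJ)/def2-SVP in the gas phase lies 2.5 kcal/mol over the calculated value. The products' side comes with a -45.0 kcal/mol reaction energy in electronic energy between the separate, relaxed molecules of the two sides at ωB97M-V/def2-TZVP//B3LYP-D3(BJ)/def2-SVP in the gas phase. The blind forecast of -30.0 kcal/mol for the reaction energy in electronic energy between the separate, relaxed molecules of the two sides at ωB97M-V/def2-TZVP//B3LYP-D3(BJ)/def2-SVP in the gas phase lies 15.0 kcal/mol over the calculated value.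

I keep the saddle point and change the kind of energy. Zero-point energy comes next: going from electronic energy to electronic energy with zero-point energy at B3LYP-D3(BJ)/def2-SVP in the gas phase raises the barrier, counted from the separated molecules, by 1.1 kcal/mol. Then enthalpy: going from electronic energy to enthalpy at B3LYP-D3(BJ)/def2-SVP in the gas phase moves the barrier, counted from the separated molecules, by 0.4 kcal/mol, which counts as about the same. The free energy of activation is the free energy of the transition state minus that of the reactants, thermal and entropic terms included, at a stated temperature and standard state. With it I arrive at a barrier in free energy (harmonic, 1 atm) above the separated molecules at ωB97M-V/def2-TZVP//B3LYP-D3(BJ)/def2-SVP in the gas phase that comes to 33.7 kcal/mol. Treating the low modes after Grimme leaves a barrier in free energy (low modes after Grimme, 1 atm) above the separated molecules at ωB97M-V/def2-TZVP//B3LYP-D3(BJ)/def2-SVP in the gas phase that comes to 34.3 kcal/mol. Changing the standard state leaves a barrier in free energy (harmonic, 1 M) above the separated molecules at ωB97M-V/def2-TZVP//B3LYP-D3(BJ)/def2-SVP in the gas phase that comes to 31.8 kcal/mol.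

Now the level, same geometries: keeping the structures of the saddle point and of the minima on both sides as B3LYP-D3(BJ)/def2-SVP gave them, the barrier in electronic energy above the separated molecules in the gas phase is 12.5 kcal/mol at B3LYP-D3(BJ)/def2-SVP, 20.3 kcal/mol at B3LYP/6-31G(d), 21.4 kcal/mol at M06-2X/def2-TZVP, 12.5 kcal/mol at PBE0-D3(BJ)/def2-SVP and 19.5 kcal/mol at ωB97M-V/def2-TZVP. Against the geometry's own level, in electronic energy in the gas phase, the change from B3LYP-D3(BJ)/def2-SVP to M06-2X/def2-TZVP//B3LYP-D3(BJ)/def2-SVP raises the barrier, counted from the separated molecules, by 8.9 kcal/mol. Also, in electronic energy in the gas phase, the change from B3LYP-D3(BJ)/def2-SVP to PBE0-D3(BJ)/def2-SVP//B3LYP-D3(BJ)/def2-SVP moves the barrier, counted from the separated molecules, by 0.1 kcal/mol, which counts as about the same.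

The medium is left. For acetonitrile, going from the gas phase to the SMD (solvation model based on density) continuum model of acetonitrile at B3LYP-D3(BJ)/def2-SVP, in electronic energy, raises the barrier, counted from the separated molecules, by 3.2 kcal/mol. For toluene, going from the gas phase to the SMD (solvation model based on density) continuum model of toluene at B3LYP-D3(BJ)/def2-SVP, in electronic energy, raises the barrier, counted from the separated molecules, by 1.9 kcal/mol.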